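`[CH:8]#[N+:5][CH2-:3].[CH2:6]=[O:2]>>[CH:8]1=[N:5][CH2:3][O:2][CH2:6]1`

`CC[C:8]#[N+:5][CH2-:3].[CH2:6]=[O:2]>>CC[C:8]1=[N:5][CH2:3][O:2][CH2:6]1`

The pair shown is made of two reactions of a single class: from left to right as drawn, a 1,3-dipolar cycloaddition of a nitrile ylide to a carbonyl group each time.

The hydrogen member and the ethyl member share the same carbonyl partner, `[CH2:6]=[O:2]`, on the left-hand side. Beside it stands a nitrile ylide: `[CH:8]#[N+:5][CH2-:3]` in the hydrogen member, `[CH2-:3][N+:5]#[C:8]CC` in the ethyl member. The right-hand side of each is one molecule, a five-membered ring of C8, N5, C3, O2 and C6: `[CH:8]1=[N:5][CH2:3][O:2][CH2:6]1` in the hydrogen member, `CC[C:8]1=[N:5][CH2:3][O:2][CH2:6]1` in the ethyl member. In both members the ring has two new single bonds, C8-C6 and C3-O2. The C6-O2 double bond drops to a single bond. The carbon-nitrogen triple bond of the ylide is a double bond in the ring, and the ylide's formal charges are gone. The one group changed is the substituent on C8: a hydrogen atom in the hydrogen member, an ethyl group in the ethyl member. On both sides it is attached directly to C8, an atom whose bonds change.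

A difference of 1.0 kcal/mol or less is too close to call; above that, the lower reaction energy is the more negative or less positive one; both reaction energies are defined alike: the difference between the separate, relaxed molecules of the two sides, with the left-hand side subtracted; structures are not part of the comparison: reactants and products are those of B3LYP-D3(BJ)/def2-SVP, and so are the harmonic frequencies; the level B3LYP-D3(BJ)/def2-SVP and the gas phase are common to the four reaction energies; each free energy is that of ideal gases at 1 atm and 298.15 K; both reactions join two molecules into one; the entropy lost with the free motion of two molecules enters only the free energy, with a plus sign. In electronic energy the hydrogen member shows a reaction energy of -59.4 kcal/mol, the ethyl member one of -61.6 kcal/mol: the ethyl member is lower in reaction energy by 2.2 kcal/mol. The hydrogen member's reaction energy in free energy amounts to -41.2 kcal/mol, the ethyl member's to -43.2 kcal/mol, so that the ethyl member lies 2.0 kcal/mol lower. Subtracting the hydrogen member's reaction energy from the ethyl member's gives the energy of a formal exchange: the ethyl member's reaction forwards, the hydrogen member's backwards. Between electronic energy and free energy the shifts in reaction energy are +18.2 kcal/mol for the hydrogen member, +18.4 kcal/mol for the ethyl member; the difference was -2.2 kcal/mol and becomes -2.0 kcal/mol: a change of 0.2 kcal/mol. For 35 pairs from 33 reactions of the class, 0.6 kcal/mol is the median size of a difference's change, 19.6 kcal/mol that of a reaction energy's shift; in eight pairs out of ten the change is 0.8 kcal/mol or less; of 25 pairs with a lower member in electronic energy, that member is still the lower in free energy in 19, the other one in none, and the call is too close in 6; this pair was itself counted. Looking ahead to the next pair of this class, the difference in electronic energy serves as the estimate in free energy, to within 0.8 kcal/mol eight times out of ten; in 19 of the 25 ranked pairs the lower member stays the same; the 0.6 kcal/mol of a difference compares with 19.6 kcal/mol for a reaction energy on its own: at least double; what is measured is the change of the kind of energy, not the error of the harmonic treatment. For this pair the rule is off by 0.2 kcal/mol, a miss within the 0.8 kcal/mol that covers eight pairs in ten; the ethyl member stays the lower member, in electronic energy and in free energy.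

How often such an estimate holds was counted on some computed cases of the class; for further cases it may hold less often.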